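`C[C:9]1=[CH:7][CH:2]=[CH:1]C1.CCC[CH:4]=[O:3]`

Notes to self on this step. Start with the groups. C9 carries the methyl group and sits in a five-membered ring, at one end of the diene; C1, at the other end, carries only hydrogen, and a methylene closes the ring between them. C4 is the aldehyde carbon with the propyl chain on it, and O3 is its oxygen. The reaction as drawn: `C[C:9]1=[CH:7][CH:2]=[CH:1]C1.CCC[CH:4]=[O:3]>>CCC[C@H:4]1[C@:9]2(C)C[C@@H:1]([CH:2]=[CH:7]2)[O:3]1`

Two bonds form, C9-C4 and C1-O3. C7-C2 rises to a double bond, and C9-C7, C1-C2 and C4-O3 drop to single bonds. The drawn product is bicyclic, with C4 and O3 linking C9 to C1. The step drawn here, read from left to right, is a hetero-Diels-Alder reaction of a diene with a heterodienophile.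

The forecaster reasoned that the carbonyl double bond would be strong and unactivated. It thought the aldehyde would be a weak dienophile. It expected the methyl group on C9 to add to the cost of forming C9-C4. It expected a barrier above that of a typical all-carbon cycloaddition. For the reaction energy, the forecaster argued that the carbonyl pi bond would be costly to lose. It expected the step to run downhill, and it thought the drop would be smaller than for alkene analogues.

Now the numbers. For the energies: the level is ωB97M-V/def2-TZVP//B3LYP-D3(BJ)/def2-SVP in the gas phase, the energies are given in electronic energy and a barrier is counted from the separated molecules, unless something else is named. The saddle point here is the endo one, its reacting atoms forming a ring of six atoms. The step has a barrier that comes to 21.2 kcal/mol in electronic energy above the separated molecules at ωB97M-V/def2-TZVP//B3LYP-D3(BJ)/def2-SVP in the gas phase. The blind forecast of 27.0 kcal/mol for the barrier in electronic energy above the separated molecules at ωB97M-V/def2-TZVP//B3LYP-D3(BJ)/def2-SVP in the gas phase came out 5.8 kcal/mol too high.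

Same saddle point, other kinds of energy. Zero-point energy comes next, and with it the step has a barrier that comes to 23.5 kcal/mol in electronic energy with zero-point energy above the separated molecules at ωB97M-V/def2-TZVP//B3LYP-D3(BJ)/def2-SVP in the gas phase. Enthalpy gives a barrier that comes to 22.5 kcal/mol in enthalpy above the separated molecules at ωB97M-V/def2-TZVP//B3LYP-D3(BJ)/def2-SVP in the gas phase. Free energy gives a barrier that comes to 36.9 kcal/mol in free energy (harmonic, 1 atm) above the separated molecules at ωB97M-V/def2-TZVP//B3LYP-D3(BJ)/def2-SVP in the gas phase. The Grimme treatment of the low modes gives a barrier that comes to 37.3 kcal/mol in free energy (low modes after Grimme, 1 atm) above the separated molecules at ωB97M-V/def2-TZVP//B3LYP-D3(BJ)/def2-SVP in the gas phase.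

The standard state of a free energy for dissolved molecules is a reference concentration of a mole per litre, where a gas is referred to a pressure of an atmosphere. On that footing the step has a barrier that comes to 35.0 kcal/mol in free energy (harmonic, 1 M) above the separated molecules at ωB97M-V/def2-TZVP//B3LYP-D3(BJ)/def2-SVP in the gas phase. With the Grimme low modes it has a barrier that comes to 35.4 kcal/mol in free energy (low modes after Grimme, 1 M) above the separated molecules at ωB97M-V/def2-TZVP//B3LYP-D3(BJ)/def2-SVP in the gas phase.

Then the zero. A second starting point gives the step a barrier that comes to 26.4 kcal/mol in electronic energy above the complex of the two partners at ωB97M-V/def2-TZVP//B3LYP-D3(BJ)/def2-SVP in the gas phase. The same complex, in free energy, gives a barrier that comes to 30.6 kcal/mol in free energy (harmonic, 1 M) above the complex of the two partners at ωB97M-V/def2-TZVP//B3LYP-D3(BJ)/def2-SVP in the gas phase. Counted from the complex of the two partners the barrier in electronic energy at B3LYP-D3(BJ)/def2-SVP in the gas phase is 6.7 kcal/mol higher than counted from the separated molecules. Keep basis-set superposition in mind: with a double-zeta basis, partners that sit close use each other's basis functions, so the complex and the saddle point both come out a few kcal/mol too low relative to the separated molecules.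

Last, where the step leads. The path has a reaction energy of -5.6 kcal/mol in electronic energy between the minima at the two ends of the path at ωB97M-V/def2-TZVP//B3LYP-D3(BJ)/def2-SVP in the gas phase. The geometry method gives a reaction energy of -1.0 kcal/mol in electronic energy between the minima at the two ends of the path at B3LYP-D3(BJ)/def2-SVP in the gas phase. The two sides have a reaction energy of -10.8 kcal/mol in electronic energy between the separate, relaxed molecules of the two sides at ωB97M-V/def2-TZVP//B3LYP-D3(BJ)/def2-SVP in the gas phase. The blind forecast of -9.0 kcal/mol for the reaction energy in electronic energy between the separate, relaxed molecules of the two sides at ωB97M-V/def2-TZVP//B3LYP-D3(BJ)/def2-SVP in the gas phase came out 1.8 kcal/mol too high, which counts as a hit.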